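In `CC[N:5]=[N+:8]=[N-:7].C/[CH:2]=[CH:9]/C>>CC[N:5]1[N:8]=[N:7][C@@H:9](C)[C@@H:2]1C` two bonds have to be made: N5-C2 joins one end of the azide to one alkene carbon, and N7-C9 joins the other end of the azide to the other alkene carbon. The azide is ethyl azide, a straight chain of three nitrogens, N5, N8 and N7, with the ethyl group on N5, a formal positive charge on the middle atom N8 and a formal negative charge on the end atom N7. The alkene is a four-carbon chain with its double bond in the middle, between C2 and C9. Each of these two carbons carries one methyl group and one hydrogen, and the two methyl groups stand on opposite sides of the double bond. No bond breaks outright: C2-C9 drops to a single bond, and N5-N8 drops to a single bond. The product has a new ring of five atoms and no formal charges, and C2 and C9 each now bear a ring nitrogen, a methyl group and a hydrogen.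

The numbers of 48 reactions of our own computing, each, as drawn, a 1,3-dipolar cycloaddition of an azide to an alkene, stand together on a card (a summary in numbers, counted over reactions of one class) of this reaction's class; these reactions all pair an azide with an (E)-1,2-disubstituted alkene. All energies here are electronic, at ωB97M-V/def2-TZVP//B3LYP-D3(BJ)/def2-SVP in the gas phase, and a barrier is measured from the separated molecules. The barriers on the card centre on a median of 16.8 kcal/mol and, for eight of ten, stay between 12.6 kcal/mol and 20.8 kcal/mol. For a member left out, the estimate by the others' median lies 2.6 kcal/mol from its calculated barrier on the mean; it comes within two kcal/mol for 46% of the members. Without this reaction in the count the card's median, its estimate, is 16.8 kcal/mol. The barrier that the calculation finds for this reaction is 20.6 kcal/mol. Among the card's barriers this one lies inside the span that holds eight of ten. The estimate is 3.8 kcal/mol too low; this miss is larger than the card's mean error, 2.6 kcal/mol. At the saddle point, in eight of ten of the card's reactions N5-C2 measures between 2.03 Å and 2.16 Å; the card's estimate is 2.08 Å, the calculated length 2.18 Å; in eight of ten of the card's reactions N7-C9 measures between 2.05 Å and 2.26 Å; the card's estimate is 2.14 Å, the calculated length 2.16 Å. The estimate makes N7-C9 the longer of the two forming bonds; in the calculation they are equally long to within 0.03 Å.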